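`CCC/[C:6](C)=[S+:1]/[O-:7].CC(C)[C:5]#[CH:8]`

Two bonds have to form: C6-C5 and O7-C8. C6-S1 drops to a single bond. C5-C8 is drawn as a triple bond in the alkyne and as a double bond in the product. I write the reaction out for one member: `CCC/[C:6](C)=[S+:1]/[O-:7].CC(C)[C:5]#[CH:8]>>CCC[C@@:6]1(C)[S:1][O:7][CH:8]=[C:5]1C(C)C`. The partner that stays the same is `CCC/[C:6](C)=[S+:1]/[O-:7]`. C6 carries a propyl group and a methyl group and is double-bonded to S1. S1 carries O7. S1 has a formal plus charge and O7 a formal minus charge, and the product has neither. On the other side stands the alkyne. C8 is its terminal carbon and bears one hydrogen. C5 bears the group. C6 meets C5, and O7 meets C8. The reacting atoms C6, S1, O7, C8 and C5 form a ring of five atoms at the transition state. All the members share this.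

Now what differs. Only the group on C5. It sits directly on a reacting atom, the carbon that receives C6, and C8 is the neighbour of that carbon. I sort the groups by what is drawn. In the isopropyl member, `[CH:8]#[C:5]C(C)C`, C5 is bonded to a saturated carbon. In the other four, C5 is bonded to a carbon of a ring. Two of those rings have six atoms: the 2-pyridyl group in `[CH:8]#[C:5]c1ccccn1` and the 3-pyridyl group in `[CH:8]#[C:5]c1cccnc1`. In the 2-pyridyl group the ring nitrogen is next to the carbon on C5. In the 3-pyridyl group one ring carbon stands between them. Two rings have five atoms: the 2-furyl group in `[CH:8]#[C:5]c1ccco1` and the oxazol-2-yl group in `[CH:8]#[C:5]c1ncco1`. Both have the ring oxygen next to the carbon on C5. In the oxazol-2-yl group that carbon has a ring nitrogen as its other neighbour.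

How high is the climb for each member? I fix my yardstick: barriers are counted from the separated molecules; unless something else is named they are given in electronic energy, in the gas phase, at ωB97M-V/def2-TZVP//B3LYP-D3(BJ)/def2-SVP. In the calculation, in rising order of the barrier in electronic energy above the separated molecules at ωB97M-V/def2-TZVP//B3LYP-D3(BJ)/def2-SVP in the gas phase: the oxazol-2-yl member, 19.7 kcal/mol; the 2-pyridyl member, 20.8 kcal/mol; the 2-furyl member, 23.6 kcal/mol, and the 3-pyridyl member, 23.8 kcal/mol, about the same; the isopropyl member, 26.1 kcal/mol. The series spans a range of 6.4 kcal/mol between the lowest and the highest value of the barrier in electronic energy above the separated molecules at ωB97M-V/def2-TZVP//B3LYP-D3(BJ)/def2-SVP in the gas phase in the series.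

What changes from member to member along with the barrier? I take one quantity at a time, and the reaction energy comes next. Here the calculation ranks the five: in rising order of the reaction energy in electronic energy between the separate, relaxed molecules of the two sides at ωB97M-V/def2-TZVP//B3LYP-D3(BJ)/def2-SVP in the gas phase: the oxazol-2-yl member, -55.1 kcal/mol; the 2-pyridyl member, -50.8 kcal/mol; the 2-furyl member, -49.7 kcal/mol; the 3-pyridyl member, -46.4 kcal/mol; the isopropyl member, -45.3 kcal/mol. Does the reaction energy go along with the barrier here?

Among the five members, in every pair that differs in both, the lower barrier in electronic energy above the separated molecules at ωB97M-V/def2-TZVP//B3LYP-D3(BJ)/def2-SVP in the gas phase goes with the lower reaction energy between the separate, relaxed molecules of the two sides.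

Now I go to the transition state itself. Bond orders are Wiberg bond orders in the IAO basis and charges are IAO charges, at B3LYP-D3(BJ)/def2-SVP. Where does it sit on the path? The transition state is early in all five members. In the isopropyl member, which of the two new bonds has come further? At the transition state of the isopropyl member, C6-C5 and O7-C8 are about equally far along.

I take C6-C5 as a length. In rising order of the length of C6-C5 at the transition state: the isopropyl member, 2.31 Å; the 2-furyl member, 2.42 Å; the 2-pyridyl member, 2.46 Å, and the 3-pyridyl member, 2.47 Å, and the oxazol-2-yl member, 2.47 Å, about the same. Does the C6-C5 distance go along with the barrier?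

Among the five members, in every pair that differs in both, the lower barrier in electronic energy above the separated molecules at ωB97M-V/def2-TZVP//B3LYP-D3(BJ)/def2-SVP in the gas phase goes with the longer C6-C5 distance at the transition state; in three further pairs the barrier differs though that distance does not.

I turn to O7-C8. In rising order of the length of O7-C8 at the transition state: the 2-pyridyl member, 1.90 Å, and the 3-pyridyl member, 1.90 Å, and the oxazol-2-yl member, 1.91 Å, about the same; the 2-furyl member, 1.95 Å; the isopropyl member, 2.05 Å. Does the O7-C8 distance go along with the barrier?

Among the five members, in every pair that differs in both, the lower barrier in electronic energy above the separated molecules at ωB97M-V/def2-TZVP//B3LYP-D3(BJ)/def2-SVP in the gas phase goes with the shorter O7-C8 distance at the transition state; in three further pairs the barrier differs though that distance does not.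

The charges remain, and I begin with the oxygen. In rising order of the charge on O7 at the transition state: the isopropyl member, -0.69 e; the 2-furyl member, -0.66 e, and the oxazol-2-yl member, -0.66 e, and the 2-pyridyl member, -0.65 e, and the 3-pyridyl member, -0.65 e, about the same. What do the two alkyne carbons carry? I read C5 with a charge of -0.10 e at the transition state of the isopropyl member and C8 with a charge of -0.14 e. Across the ring groups I pick one member with a ring nitrogen and a ring oxygen, and there I read C5 with a charge of -0.15 e at the transition state of the oxazol-2-yl member and C8 with a charge of -0.06 e.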